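On seeing `[BH3-:4][NH3+:8].COC[C:1](c1ccc(F)cc1)=[O:5]>>[BH2:4][NH2:8].COC[C@@H:1](c1ccc(F)cc1)[OH:5]`, the forecaster thought of H4 going over to C1 as the hard part of the step.

The step drawn here, read from left to right, is a transfer of two hydrogens from an amine borane to a carbonyl group.

Partner A is `[BH3-:4][NH3+:8]`, which bears B4, H8, H4 and N8, and partner B is `COC[C:1](=[O:5])c1ccc(F)cc1`, which bears C1 and O5. Partner A has B4 bonded to N8, with H4 on boron and H8 on nitrogen. Partner B has C1 double-bonded to O5, and C1 also carries a para-fluorophenyl ring and a methoxymethyl group. As drawn, H8-O5 and H4-C1 form, and H8-N8 and B4-H4 break. The products drawn are `BN` and `COC[C@H](O)c1ccc(F)cc1`.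

How long should the changing bonds be at the transition state? The forecaster reasoned that B4-H4 must stretch before C1 can take up H4 and before O5 is basic enough to pull H8. It reasoned that the transfer of H8 would trail that of H4, with H8 still close to N8 and only loosely held by O5. The forecaster expected an H8-N8 distance only modestly stretched and a long H8-O5 distance.

What should the transition state look like? The forecaster thought that the alcohol product should be strongly favoured, and that the transition state should therefore avoid a late position in the motion of H8. The forecaster concluded that the transition state would be central overall.

How high should the barrier be? The forecaster argued that the aryl ring conjugated with the carbonyl should make C1 less electrophilic than in an aldehyde, and that this should raise the barrier. The forecaster guessed a figure for the barrier above the complex of the two partners.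

The calculation now takes up the same questions, and the shape of the path comes first. The path runs in one stage, and its saddle point has a single imaginary frequency of 788i cm-1.

What happens around H8? It is bound to N8 with an H8-N8 distance of 1.04 Å at the reactant end of the path and then reaches an H8-N8 distance of 1.15 Å at the transition state. The forecast of 1.12 Å for H8-N8 came out 0.03 Å too short, which counts as a hit.

Across the gap to O5, the optimised structure has an H8-O5 distance of 1.36 Å. The forecast of 1.55 Å for H8-O5 came out 0.19 Å too long.

And around H4? The calculation has a B4-H4 distance of 1.36 Å and an H4-C1 distance of 1.41 Å.

Lengths alone leave open how far each bond has travelled, and for that question a measure is needed: by bond order is meant the Wiberg bond order in the IAO basis, by charge the IAO charge, at B3LYP-D3(BJ)/def2-SVP. H8-O5 has covered 29% of the way to its product bond order at the transition state, and H8-N8 has covered 29% of the way to its product bond order. H4-C1 has covered 43% of the way to its product bond order, and B4-H4 has covered 46% of the way to its product bond order. Beside these stand a C1-O5 bond order of 1.34 and a B4-N8 bond order of 0.91. The saddle point has a synchronicity of 0.86 at the transition state. The four forming and breaking bonds have made 36% of their change in bond order on average at the transition state. The blind forecast that the transition state would be central does not hold: the saddle point is early.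

What does it cost to bring the partners into this shape? Barriers are counted from the complex of the two partners; unless something else is named they are given in electronic energy, in the gas phase, at ωB97M-V/def2-TZVP//B3LYP-D3(BJ)/def2-SVP. The electronic distortion energy of partner B at B3LYP-D3(BJ)/def2-SVP in the gas phase, 15.5 kcal/mol, is smaller than that of partner A, 19.7 kcal/mol. Against that stands an electronic interaction energy of -33.8 kcal/mol between the two distorted partners at the transition state at B3LYP-D3(BJ)/def2-SVP in the gas phase.

What does the step give overall? The two ends of the path are separated by a -16.2 kcal/mol reaction energy in electronic energy between the minima at the two ends of the path at ωB97M-V/def2-TZVP//B3LYP-D3(BJ)/def2-SVP in the gas phase.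

And the barrier? The barrier in electronic energy above the complex of the two partners in the gas phase, always with the saddle point and the minima on both sides as optimised at B3LYP-D3(BJ)/def2-SVP, comes to 13.7 kcal/mol at B3LYP-D3(BJ)/def2-SVP, 15.1 kcal/mol at B3LYP-D3(BJ)/def2-TZVP, 11.8 kcal/mol at PBE0-D3(BJ)/def2-TZVP, 15.9 kcal/mol at ωB97X-D/6-311+G(d,p) and 16.4 kcal/mol at ωB97M-V/def2-TZVP. The blind forecast of 25.0 kcal/mol for the barrier in electronic energy above the complex of the two partners at ωB97M-V/def2-TZVP//B3LYP-D3(BJ)/def2-SVP in the gas phase came out 8.6 kcal/mol too high.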